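`CC[C@H:2]([CH2:9]C(F)F)[N+:1](C)(C)[O-:3]>>CC/[CH:2]=[CH:9]\C(F)F.C[N:1](C)[OH:3]`

`CC[C@@H:2]([CH2:9]C(F)(F)F)[N+:1](C)(C)[O-:3]>>CC/[CH:2]=[CH:9]\C(F)(F)F.C[N:1](C)[OH:3]`

Read from left to right, both reactions drawn here are of one class: each is a Cope elimination.

The change from one member to the other lies in the group on C9: the difluoromethyl member carries a difluoromethyl group there, the trifluoromethyl member a trifluoromethyl group. Each reactant is a tertiary amine oxide. Its nitrogen, N1, bears a formal positive charge and is bonded to two methyl groups, to C2 and to O3, which bears the formal negative charge. C2 carries an ethyl group and one hydrogen and is bonded to C9, a methylene carbon with H9 as one of its two hydrogens. The same atoms react in both members. H9-O3 forms, H9-C9 breaks and C2-N1 breaks. C9-C2 rises to a double bond. The varied group sits on C9, the atom that gives up H9 and shares the new double bond with C2. The products are an alkene, with the ethyl group on C2 and the varied group on C9, and dimethylhydroxylamine, in which N1 keeps its two methyl groups and O3 holds the former H9. This second product is the same for both members.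

The energies at both levels rest on the geometries optimised at B3LYP-D3(BJ)/def2-SVP; a gap is called only where it is larger than 1.0 kcal/mol; the two barriers have the same kind of zero: the reactant at its lowest located minimum; the barriers are given in electronic energy, in the gas phase.

At M06-2X/def2-TZVP, the difluoromethyl member has a barrier of 23.0 kcal/mol and the trifluoromethyl member one of 19.3 kcal/mol: the two lie 3.7 kcal/mol apart, and the trifluoromethyl member has the lower barrier.

For the difluoromethyl member the barrier at ωB97M-V/def2-TZVP is 22.1 kcal/mol, for the trifluoromethyl member it is 19.0 kcal/mol; between the two lies a gap of 3.1 kcal/mol, the trifluoromethyl member being the lower.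

The barriers move by -0.9 kcal/mol for the difluoromethyl member and by -0.3 kcal/mol for the trifluoromethyl member between M06-2X/def2-TZVP and ωB97M-V/def2-TZVP; the gap, the trifluoromethyl member's barrier less the difluoromethyl member's, goes from -3.7 kcal/mol to -3.1 kcal/mol: a move of 0.6 kcal/mol.

Among 64 counted pairs that 80 reactions of the class form, a barrier's move has a median size of 0.7 kcal/mol, a gap's move one of 0.3 kcal/mol, and eight of ten gaps move by no more than 0.7 kcal/mol; taken over the 48 pairs whose gap is called at M06-2X/def2-TZVP: the same order at ωB97M-V/def2-TZVP in 45, the other order in none, too close to call in 3; this pair is among those counted.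

With a further pair of the class in view, take the gap at M06-2X/def2-TZVP as the estimate of the gap at ωB97M-V/def2-TZVP, usually to within 0.7 kcal/mol; against a gap's 0.3 kcal/mol, a barrier's own median move is 0.7 kcal/mol: twice as much or more; the 0.7 kcal/mol comes from the spread of the gaps' moves and says nothing of the error of either level.

For this pair the gap's move is 0.6 kcal/mol: within the 0.7 kcal/mol that covers eight cases of ten; the trifluoromethyl member has the lower barrier at M06-2X/def2-TZVP and at ωB97M-V/def2-TZVP alike: the order holds.

How often such an estimate holds was counted on some computed cases of the class; for further cases it may hold less often.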